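One group changes, and I start there. `Clc1ccccc1[C@H:8]1[CH:6]=[CH:7][CH2:2]1` carries a 2-chlorophenyl group where `C1=C[C@H](Cc2ccccc2)C1` carries a benzyl group. Each reactant has a four-membered ring with one double bond.

Where does the group sit? On C8, in both. The 2-chlorophenyl group joins C8 directly through a ring carbon, and its chlorine stands on the neighbouring ring carbon. In the benzyl group, a methylene stands between C8 and the benzene ring.

Now I write out the step, taking the 2-chlorophenyl member: `Clc1ccccc1[C@H:8]1[CH:6]=[CH:7][CH2:2]1>>Clc1ccccc1/[CH:8]=[CH:6]/[CH:7]=[CH2:2]`. The benzyl member has the same reacting atoms. C8-C2 breaks and the ring opens. C8-C6 rises to a double bond. C6-C7 drops to a single bond. C7-C2 rises to a double bond. That settles the position: the changed group stands on an atom that loses a bond.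

I have four questions. How high is each barrier? How far has C8-C2 come at each transition state? What charge sits on C8 there? Where does each member end?

I begin with the barrier, and I need the energy convention for it. The level is ωB97M-V/def2-TZVP//B3LYP-D3(BJ)/def2-SVP in the gas phase and the energies are given in electronic energy, unless something else is named; a barrier is counted from the reactant at its lowest located minimum. Now the effect of the swap. From the benzyl member to the 2-chlorophenyl member the barrier in electronic energy above the reactant at its lowest located minimum at ωB97M-V/def2-TZVP//B3LYP-D3(BJ)/def2-SVP in the gas phase goes down by 3.6 kcal/mol, from 35.7 kcal/mol to 32.1 kcal/mol.

Next I go to the transition states and place each one along the path. The transition state is central in both members.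

I take C8-C2 now, the one bond that breaks, with the changed group on one of its ends. How far has it come in each member? And what sits on C2, its other end? I fix the meaning of my terms here. The charges are IAO charges and the bond orders are of Wiberg's kind, in the IAO basis, at B3LYP-D3(BJ)/def2-SVP. On those two counts, the two members are about the same in the share of its change in bond order that C8-C2 has made and the charge on C2, all at the transition state.

I move to the atom that carries the group. What charge does C8 hold in each member? The charge on C8 at the transition state of the benzyl member, -0.09 e, is more positive than that at the transition state of the 2-chlorophenyl member, -0.12 e.

Then the end of the step. Each product is an open chain with double bonds at C8-C6 and C7-C2. In one product the benzene ring sits directly on C8, and in the other a methylene still stands between them. Where does each member finish? The reaction energy in electronic energy between the separate, relaxed molecules of the two sides at ωB97M-V/def2-TZVP//B3LYP-D3(BJ)/def2-SVP in the gas phase for the benzyl member, -9.8 kcal/mol, and that for the 2-chlorophenyl member, -10.3 kcal/mol, are about the same.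

One further pair of barriers remains. The barrier in electronic energy above the reactant at its lowest located minimum at B3LYP-D3(BJ)/def2-SVP in the gas phase for the benzyl member, 33.4 kcal/mol, is higher than that for the 2-chlorophenyl member, 28.0 kcal/mol.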